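`O=[C:8]1[CH2:7]/[C:9](=C\c2ccccn2)[O:1]1`

Let us start with what stands on the board. The molecule on the left holds a four-membered ring, a beta-lactone. C8 carries the carbonyl oxygen and is bonded to O1 and to the methylene carbon C7. C9 sits between C7 and O1 and carries an exocyclic double bond to a carbon that bears the pyridine ring. The step as drawn is `O=[C:8]1[CH2:7]/[C:9](=C\c2ccccn2)[O:1]1>>O=[C:8]=[O:1].C(c1ccccn1)=[C:9]=[CH2:7]`. As drawn, from left to right, this step is a loss of carbon dioxide from a 4-alkylidene beta-lactone to an allene. Two bonds break, C7-C8 and O1-C9. C7-C9 rises to a double bond, and C8-O1 rises to a double bond.

From these structures one would expect O1-C9 to stretch well ahead of C7-C8. The forecaster mistakenly reasoned that positive character on C9 could spread into the alkene and the pyridine ring, though the orbital that would empty on this vinylic carbon lies at right angles to the alkene's π bond. It reasoned that the departing C8-O1 end would take up the negative character. On that reasoning, both effects should bring the barrier below that of a plain saturated lactone. The forecaster thought that taking C9 from trigonal to digonal would cost some of that gain back. For the overall energy, opening the small ring and forming carbon dioxide should pull the step downhill. The allene and the lost ester character would work against them. The forecaster concluded that the balance would be downhill.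

Now we need an energy, so we fix the convention: barriers are counted from the reactant at its lowest located minimum; unless something else is named they are given in electronic energy, in the gas phase, at ωB97M-V/def2-TZVP//B3LYP-D3(BJ)/def2-SVP. The calculation gives a barrier of 54.6 kcal/mol in electronic energy above the reactant at its lowest located minimum at ωB97M-V/def2-TZVP//B3LYP-D3(BJ)/def2-SVP in the gas phase. As to the height of this climb, the blind forecast of 38.0 kcal/mol for the barrier in electronic energy above the reactant at its lowest located minimum at ωB97M-V/def2-TZVP//B3LYP-D3(BJ)/def2-SVP in the gas phase came out 16.6 kcal/mol too low.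

From where do we count? The reactant end of the path offers a starting point of its own, with a barrier of 54.6 kcal/mol in electronic energy above the minimum at the reactant end of the path at ωB97M-V/def2-TZVP//B3LYP-D3(BJ)/def2-SVP in the gas phase.

Next we keep the structures and change the level. With the saddle point and the minima on both sides kept as optimised at B3LYP-D3(BJ)/def2-SVP, the barrier in electronic energy above the reactant at its lowest located minimum in the gas phase comes to 51.8 kcal/mol at B3LYP-D3(BJ)/def2-SVP, 50.5 kcal/mol at B3LYP/6-31G(d), 56.0 kcal/mol at M06-2X/def2-TZVP, 53.6 kcal/mol at ωB97X-D/6-311+G(d,p) and 54.6 kcal/mol at ωB97M-V/def2-TZVP. Taking one level at a time, going from B3LYP-D3(BJ)/def2-SVP to B3LYP/6-31G(d)//B3LYP-D3(BJ)/def2-SVP, in electronic energy in the gas phase, lowers the barrier, counted from the reactant at its lowest located minimum, by 1.3 kcal/mol. Then, going from B3LYP-D3(BJ)/def2-SVP to M06-2X/def2-TZVP//B3LYP-D3(BJ)/def2-SVP, in electronic energy in the gas phase, raises the barrier, counted from the reactant at its lowest located minimum, by 4.2 kcal/mol. And going from B3LYP-D3(BJ)/def2-SVP to ωB97X-D/6-311+G(d,p)//B3LYP-D3(BJ)/def2-SVP, in electronic energy in the gas phase, raises the barrier, counted from the reactant at its lowest located minimum, by 1.8 kcal/mol.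

We end on where the step leads. The calculation has a reaction energy of 0.9 kcal/mol in electronic energy between the minima at the two ends of the path at B3LYP-D3(BJ)/def2-SVP in the gas phase. It also has a reaction energy of 2.0 kcal/mol in electronic energy between the minima at the two ends of the path at ωB97M-V/def2-TZVP//B3LYP-D3(BJ)/def2-SVP in the gas phase. The separated products show a reaction energy of 3.2 kcal/mol in electronic energy between the separate, relaxed molecules of the two sides at ωB97M-V/def2-TZVP//B3LYP-D3(BJ)/def2-SVP in the gas phase. The blind forecast of -8.0 kcal/mol for the reaction energy in electronic energy between the separate, relaxed molecules of the two sides at ωB97M-V/def2-TZVP//B3LYP-D3(BJ)/def2-SVP in the gas phase came out 11.2 kcal/mol too low.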